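`COC(=O)C[C:8]1=[CH:7][CH2:5]N(C)[CH2:6]1`

Let us start with what you can read straight off the drawing. The ring has five members: one nitrogen and four carbons. The nitrogen carries a methyl group, and its two ring neighbours are C5 and C6. Each of those two carbons carries one of the hydrogens we care about, H5 on C5 and H6 on C6. C5 is bonded to C7, C6 is bonded to C8, and C7 and C8 are joined by the drawn double bond. C8 also carries a side chain: a methylene group that leads on to a methyl ester group. C7 has a single hydrogen of its own. Now read the whole step, from left to right: `COC(=O)C[C:8]1=[CH:7][CH2:5]N(C)[CH2:6]1>>COC(=O)C[c:8]1[cH:7][cH:5]n(C)[cH:6]1.[H][H]`.

The step drawn here, read from left to right, is a loss of dihydrogen from a five-membered ring (a 1,4-elimination across the ring).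

What do you see on the right of the arrow? The ring still has five members, the methyl group is still on the nitrogen, and the ester side chain is still on C8. H5 and H6 have left the ring and stand as a separate molecule. So which bonds have to change? H5-H6 forms, H5-C5 breaks and C6-H6 breaks. C5-C7 and C8-C6 gain double-bond character, and C7-C8 drops to a single bond.

What would you expect from these structures alone, with no calculation to hand? From the drawing one would expect the two hydrogens to come off in a single cyclic motion. The forecaster reasoned that the step would pass through no intermediate and build up no charge separation, so it expected one stage through one transition state. It reasoned that two strong carbon-hydrogen bonds would be stretched while the new bond would be only partly made, and it concluded that the barrier would be high. It argued that the nitrogen lone pair and the stabilization arriving in the product would lower that barrier somewhat. The forecaster judged that the transition state would lie roughly midway. And the two carbons? The forecaster argued that C5 and C6 would be electronically near-equivalent, because both would be next to the nitrogen and both allylic. The ester side chain should act only weakly on the motion, and both carbon-hydrogen bonds should lengthen in step.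

Now walk along the path. For the energies, energies are given in electronic energy at B3LYP-D3(BJ)/def2-SVP in the gas phase, unless something else is named, and a barrier is counted from the minimum at the reactant end of the path. The bond orders are of Wiberg's kind, in the IAO basis and the charges are IAO charges.

Where do the three bonds stand near the start of the stretch? Keep your eye on the two hydrogens and on the carbons that hold them. At 4% of the stretch of the path in which the bonds change the electronic energy at B3LYP-D3(BJ)/def2-SVP in the gas phase is 22.2 kcal/mol above the minimum at the reactant end of the path, with H5-H6 at 1.67 Å (bond order 0.05), H5-C5 at 1.19 Å (0.85), C6-H6 at 1.20 Å (0.84).

Next, where on the stretch is the top of the climb? The transition state lies at 35% of the stretch of the path in which the bonds change. At the top, look again at the distance between the two hydrogens and at each bond to carbon: at 35% of the stretch of the path in which the bonds change the electronic energy at B3LYP-D3(BJ)/def2-SVP in the gas phase is 45.9 kcal/mol above the minimum at the reactant end of the path, with H5-H6 at 1.12 Å (bond order 0.39), H5-C5 at 1.50 Å (0.48), C6-H6 at 1.50 Å (0.48). The blind forecast that the transition state would be central holds: judged by how far the bond changes have come, the transition state is central.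

Now put the two breaking bonds side by side. C6-H6 and H5-C5 are about equally far along at the transition state. How far along the stretch does each bond reach the midpoint of its change? H5-C5 is half changed at 36% of the stretch of the path in which the bonds change, and C6-H6 is half changed at 36% of that stretch. For the new bond, H5-H6 is half changed at 41% of that stretch.

What about the sequence of the two bonds to carbon? The blind forecast that the two bonds would change together along the path holds: along the path C6-H6 and H5-C5 change together. Set the new bond beside C6-H6 as well: along the path C6-H6 and H5-H6 change together. On the form of the whole path, the blind forecast that the path would run in one stage holds: along the path the bonds change in one stage.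

And what does the climb cost? The calculation gives a barrier of 45.9 kcal/mol in electronic energy above the minimum at the reactant end of the path at B3LYP-D3(BJ)/def2-SVP in the gas phase. Beside it stands a barrier of 47.9 kcal/mol in electronic energy above the minimum at the reactant end of the path at ωB97M-V/def2-TZVP//B3LYP-D3(BJ)/def2-SVP in the gas phase. The blind forecast of 41.0 kcal/mol for the barrier in electronic energy above the minimum at the reactant end of the path at B3LYP-D3(BJ)/def2-SVP in the gas phase lies 4.9 kcal/mol under the calculated value.

Now go on past the top, and watch the pair of hydrogens and the two ring carbons they are leaving. At 76% of the stretch of the path in which the bonds change the electronic energy at B3LYP-D3(BJ)/def2-SVP in the gas phase is 25.6 kcal/mol above the minimum at the reactant end of the path, with H5-H6 at 0.78 Å (bond order 0.87), H5-C5 at 1.94 Å (0.09), C6-H6 at 1.93 Å (0.09). The point at 76% of that stretch is not the path's end: its energy stands 22.1 kcal/mol above the minimum at the product end of the path. The step comes with a 3.5 kcal/mol reaction energy in electronic energy between the minima at the two ends of the path at B3LYP-D3(BJ)/def2-SVP in the gas phase.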